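I start with the two partners as drawn. One is `C=C[N:9]=[N+:2]=[N-:4]`, an azide. N9 is the azide nitrogen that carries the vinyl group. N2 is the central nitrogen. N4 is the terminal one, with no group on it. The other partner is `COC(=O)C[C:7]#[C:1]C`, an internal alkyne. C1 carries a methyl group. C7 carries a methylene group, and that methylene leads on to the ester group. The triple bond has a carbon group at each end, and the azide has two different ends. That leaves two ways to pair the ends.

I write the pairings down. Path 2 is `C=C[N:9]=[N+:2]=[N-:4].COC(=O)C[C:7]#[C:1]C>>C=C[n:9]1[n:2][n:4][c:1](C)[c:7]1CC(=O)OC`. Here N9-C7 forms and N4-C1 forms. The product is `C=C[n:9]1[n:2][n:4][c:1](C)[c:7]1CC(=O)OC`, with the methyl-bearing C1 bonded to N4. Path 1 is `C=C[N:9]=[N+:2]=[N-:4].COC(=O)C[C:7]#[C:1]C>>C=C[n:9]1[n:2][n:4][c:7](CC(=O)OC)[c:1]1C`. Here N9-C1 forms and N4-C7 forms. The product is `C=C[n:9]1[n:2][n:4][c:7](CC(=O)OC)[c:1]1C`, with the ester-bearing side chain on C7, and C7 bonded to N4. Each product holds a ring of five atoms, and the vinyl group stays on N9. The two paths differ in the pairing of the atoms.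

Now the forecast from the structures. The forecaster reasoned that the ester group would pull electron density out of C7 through the methylene. It thought that N4 would then go for C7. It reasoned that the methyl group on C1 was smaller than the ester-bearing methylene on C7. N9 with its vinyl group should sit better beside C1. The forecaster expected that path 1 would have the lower barrier.

Now the barriers. Energies are given in electronic energy at ωB97M-V/def2-TZVP//B3LYP-D3(BJ)/def2-SVP in the gas phase and a barrier is counted from the separated molecules, unless something else is named. The blind forecast that path 1 would have the lower barrier does not hold: the barrier in electronic energy above the separated molecules at ωB97M-V/def2-TZVP//B3LYP-D3(BJ)/def2-SVP in the gas phase on path 2, 19.6 kcal/mol, and that on path 1, 19.4 kcal/mol, are about the same. Set side by side, the barrier in electronic energy above the separated molecules at ωB97M-V/def2-TZVP//B3LYP-D3(BJ)/def2-SVP in the gas phase of path 1 and that of path 2 lie 0.2 kcal/mol apart, which counts as about the same. Path 1 and path 2 lie too close to name a winner.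

I go on to the transition states. By bond order is meant the Wiberg bond order in the IAO basis, by charge the IAO charge, at B3LYP-D3(BJ)/def2-SVP. The transition state is early in both paths. On path 1 the reacting atoms form a ring of five atoms at the transition state. I take the forming bonds one path at a time. At the transition state of path 2, N4-C1 and N9-C7 are about equally far along. Then path 1: N4-C7 and N9-C1 are about equally far along at the transition state of path 1. Across the pair, the two paths are about the same in the mean share of their change in bond order that the two forming bonds have made, the charge on N9, the charge on N4 and the synchronicity, all at the transition state.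

What differs, then? I look at the alkyne carbons. C7 is the partner of N9 on path 2, and of N4 on path 1. On path 2 the calculation has -0.02 e on C7 at the transition state of path 2 and -0.03 e on C1. On path 1 it has -0.07 e on C7 at the transition state of path 1 and 0.02 e on C1.

Next I go to the end of each path, the two ring products. The reaction energy in electronic energy between the separate, relaxed molecules of the two sides at ωB97M-V/def2-TZVP//B3LYP-D3(BJ)/def2-SVP in the gas phase on path 2, -72.1 kcal/mol, is higher than that on path 1, -73.5 kcal/mol.

What do the barriers look like at the level of the geometries? The barrier in electronic energy above the separated molecules at B3LYP-D3(BJ)/def2-SVP in the gas phase on path 2, 12.6 kcal/mol, and that on path 1, 13.0 kcal/mol, are about the same.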